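Handed `C[C:5](/[CH:7]=[N:8]/c1cccc([N+](=O)[O-])c1)=[N+:9]=[N-:3]>>C[c:5]1[cH:7][n:8](-c2cccc([N+](=O)[O-])c2)[n:3][n:9]1`, a forecaster would fix at once on the two nitrogens that have to meet, N8 and N3. The step drawn here, read from left to right, is a ring closure of an alpha-diazoimine to a 1,2,3-triazole.

Start with the left side. C5 carries the methyl group and is double-bonded to N9, and N9 is double-bonded to the end nitrogen N3. C5 is also joined to C7, a CH that is double-bonded to N8, and N8 carries the nitrophenyl ring. On the right side N8-N3 is the one new bond, and no bond breaks. The product has a five-membered ring with three nitrogens in a row, and the methyl group and the nitrophenyl ring both stay on it.

The forecaster reasoned that the open chain should already be set up for closure. It thought the nitrophenyl group on N8 would pull density off that nitrogen and make it a poorer partner for N3. The forecaster judged that a meta nitro group should cause only a small drag on the closure. The methyl group on C5 was thought to matter little as well. The forecaster expected the ring to lie much lower in energy than the diazo compound. It reasoned that a step that favourable should have a transition state looking like the reactant. The forecaster pictured the chain just starting to bend N3 toward N8 at that point, with the forming bond still long. It concluded that the transition state should be early. The forecaster reasoned that freezing the chain into the closing shape should add a further cost to the barrier.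

The computed path comes next. The path has a single stage.

The first thing to look at is the gap between the two nitrogens. The optimised structure has an N8-N3 distance of 2.27 Å at the transition state. The forecast of 2.15 Å for N8-N3 was 0.12 Å too short, which counts as a hit. The finished ring has an N8-N3 distance of 1.35 Å at the product end of the path.

Length is one measure of progress, and bond order is another. The charges are IAO charges and the bond orders are of Wiberg's kind, in the IAO basis, at B3LYP-D3(BJ)/def2-SVP. The new link carries an N8-N3 bond order of 0.30 at the transition state. N8-N3 stands at 20% of its change in bond order. Around the rest of the ring-to-be, the calculation has a C7-C5 bond order of 1.25, an N8-C7 bond order of 1.61 and an N9-N3 bond order of 2.24.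

That leaves the look of the transition state. The blind forecast that the transition state would be early holds: the transition state is early.

Energy comes last. Barriers are counted from the minimum at the reactant end of the path; unless something else is named they are given in free energy (harmonic, 1 atm), in the gas phase, at ωB97M-V/def2-TZVP//B3LYP-D3(BJ)/def2-SVP. Over the whole step, the calculation has a reaction energy in free energy (harmonic, 1 atm) between the minima at the two ends of the path at ωB97M-V/def2-TZVP//B3LYP-D3(BJ)/def2-SVP in the gas phase that comes to -20.6 kcal/mol. To get there the chain has to pass a barrier in free energy (harmonic, 1 atm) above the minimum at the reactant end of the path at ωB97M-V/def2-TZVP//B3LYP-D3(BJ)/def2-SVP in the gas phase that comes to 10.0 kcal/mol. The blind forecast of 13.0 kcal/mol for the barrier in free energy (harmonic, 1 atm) above the minimum at the reactant end of the path at ωB97M-V/def2-TZVP//B3LYP-D3(BJ)/def2-SVP in the gas phase was 3.0 kcal/mol too high.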